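Two new bonds have to be made in `CC(C)/[CH:6]=[S+:7]/[O-:8].C/[CH:2]=[CH:3]/C>>CC(C)[C@@H:6]1[S:7][O:8][C@H:3](C)[C@H:2]1C`: C6-C2 and O8-C3. No bond is drawn as breaking outright: C6-S7 drops to a single bond, and C2-C3 drops to a single bond. As drawn, from left to right, this step is a 1,3-dipolar cycloaddition of a sulfine (a thiocarbonyl oxide) to an alkene.

Take the partners one at a time. In `CC(C)/[CH:6]=[S+:7]/[O-:8]`, C6 carries the isopropyl group and one hydrogen and is joined to S7 by a double bond. S7 bears a formal positive charge and is also joined to O8, which bears a formal negative charge. In `C/[CH:2]=[CH:3]/C`, C2 and C3 are joined by the double bond, and each of them carries one methyl group and one hydrogen. C6 and O8 are the two ends of a chain of three atoms, and each new bond joins one of those ends to one carbon of the alkene.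

The product is `CC(C)[C@@H:6]1[S:7][O:8][C@H:3](C)[C@H:2]1C`. Its ring holds five atoms. Starting from C6, the ring runs through S7, O8, C3 and C2 and back to C6. S7 and O8 carry no formal charge in it, and C6, C3 and C2 are drawn as stereocentres.

From here on the calculation takes over from the drawing. The path has a single stage. For the energies to come, barriers are counted from the complex of the two partners; unless something else is named they are given in electronic energy, in the gas phase, at B3LYP-D3(BJ)/def2-SVP. As for the bonds, bond orders are Wiberg bond orders in the IAO basis and charges are IAO charges.

How far apart do C6 and C2 stand, and O8 and C3, at a point on the way up, and at what energy? 25% into the stretch of the path in which the bonds change, the electronic energy at B3LYP-D3(BJ)/def2-SVP in the gas phase stands at 11.3 kcal/mol above the complex of the two partners; C6-C2 is 2.45 Å long (bond order 0.16), O8-C3 is 2.47 Å long (0.12).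

Where along that stretch does the transition state lie? The transition state lies at 45% of the stretch of the path in which the bonds change.

How far have the two forming bonds come at that transition state? The two forming bonds have made 35% of their change in bond order at the transition state, on average: by that measure (under 40% early, over 60% late) it is early; where it lies on the way, in per cent of the stretch, is another measure.

How high does the transition state stand? Its height comes out as a 14.6 kcal/mol barrier in electronic energy above the complex of the two partners at B3LYP-D3(BJ)/def2-SVP in the gas phase. Beside it stands a 22.5 kcal/mol barrier in electronic energy above the complex of the two partners at ωB97M-V/def2-TZVP//B3LYP-D3(BJ)/def2-SVP in the gas phase.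

What do C6-C2 and O8-C3 look like on the far side of the saddle point? 99% into the stretch of the path in which the bonds change, the electronic energy at B3LYP-D3(BJ)/def2-SVP in the gas phase stands at 27.9 kcal/mol below the complex of the two partners; C6-C2 is 1.61 Å long (bond order 0.96), O8-C3 is 1.60 Å long (0.87). The point at 99% of that stretch is not the path's end: its energy stands 9.3 kcal/mol above the minimum at the product end of the path. The calculation gives a reaction energy of -37.2 kcal/mol in electronic energy between the minima at the two ends of the path at B3LYP-D3(BJ)/def2-SVP in the gas phase. The def2-SVP basis is too small for the bonds of oxidised sulfur. With the geometries unchanged, a better level, ωB97M-V/def2-TZVP, gives this step a reaction energy of -31.6 kcal/mol.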